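`CC(C)(C)[N+:5]([B-:2](F)(F)[CH2:1][CH:3]=[CH2:6])=[CH2:7]>>CC(C)(C)[N:5]([B:2](F)F)[CH2:7][CH2:6][CH:3]=[CH2:1]`

`COC(=O)C[N+:5]([B-:2](F)(F)[CH2:1][CH:3]=[CH2:6])=[CH2:7]>>COC(=O)C[N:5]([B:2](F)F)[CH2:7][CH2:6][CH:3]=[CH2:1]`

Taken from left to right as drawn, each of the two reactions is a transfer of the allyl group from boron to the imine carbon within the adduct of an allylborane with an imine, over a ring of six, giving an aminoborane.

The single change between the two structures is the group on N5: tert-butyl in the tert-butyl member, (methoxycarbonyl)methyl in the (methoxycarbonyl)methyl member. On the left-hand side of each reaction stands one molecule with two formal charges, negative on B2 and positive on N5. B2 carries two fluorine atoms and an allyl chain bound through C1, whose double bond lies between C3 and C6. B2 is also bonded to N5, which holds the methylene carbon C7 by a double bond. On the right-hand side stands one neutral molecule, in which N5 is bonded to B2 and to C7, and C7 bears a chain of C6, C3 and C1 that ends in a terminal double bond. C6-C7 is the new bond, and C1-B2 is lost. C3-C1 rises to a double bond. C6-C3 drops to a single bond, and so does N5-C7. On both sides the changed group sits directly on N5, an atom whose bonds change. In the (methoxycarbonyl)methyl member, a methylene carbon joins N5 to the ester group, which therefore stands one carbon away from N5.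

Structures are not part of the comparison: reactants and products are the gas-phase ones in both media; lower means further towards the negative; at 1.0 kcal/mol or less apart, two reaction energies are too close to call; the four reaction energies are electronic energies, computed at B3LYP-D3(BJ)/def2-SVP; for both members the reaction energy is taken between the reactant and the product, each at its lowest located minimum, right-hand side less left-hand side.

Taken in the gas phase, the reaction energy is -21.7 kcal/mol in the tert-butyl member's case and -25.7 kcal/mol in the (methoxycarbonyl)methyl member's: a difference of 4.0 kcal/mol, and the (methoxycarbonyl)methyl member lies lower.

The reaction energies in a conductor-like polarizable continuum model of toluene are -18.7 kcal/mol (the tert-butyl member) and -23.2 kcal/mol (the (methoxycarbonyl)methyl member); the (methoxycarbonyl)methyl member's reaction energy is the lower of the two, by 4.5 kcal/mol.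

Run the (methoxycarbonyl)methyl member's reaction forwards and the tert-butyl member's backwards, on paper: the energy of that exchange is the (methoxycarbonyl)methyl member's reaction energy less the tert-butyl member's.

Between the gas phase and the conductor-like model of toluene the shifts in reaction energy are +3.0 kcal/mol for the tert-butyl member, +2.5 kcal/mol for the (methoxycarbonyl)methyl member; the difference between the two changes by 0.5 kcal/mol, from -4.0 kcal/mol to -4.5 kcal/mol.

In this class, where 182 pairs of 134 reactions are counted, a reaction energy shifts by 3.0 kcal/mol in the median, a difference by 0.3 kcal/mol (sizes only); eight in ten differences change by 0.6 kcal/mol at most; 102 pairs can be ranked in the gas phase, and in the conductor-like model of toluene the ranking is unchanged in 95, reversed in none and lost, as too close, in 7; the pairs counted for the class include this pair.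

If a further pair from the class is to be judged, take the difference in the conductor-like model of toluene to be its value in the gas phase: within 0.6 kcal/mol of that value eight times out of ten; in 95 of the 102 ranked pairs the lower member stays the same; one reaction energy alone shifts by 3.0 kcal/mol in the median, at least double the 0.3 kcal/mol of a difference; what is measured is the change of medium, not the error of the continuum model.

This pair: a change of 0.5 kcal/mol in the difference, within the 0.6 kcal/mol that covers eight pairs in ten; the (methoxycarbonyl)methyl member stays the lower member, in the gas phase and in the conductor-like model of toluene.

How often such an estimate holds was counted on some computed cases of the class; for further cases it may hold less often.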